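Problem. For the one-step fragmentation `C[C:8](=[C:3](N)[O:5]N)[CH3:6]>>C[C:8]#[C:3]N.N[O:5][CH3:6]`, give the barrier and the reaction energy. The convention is this: the level is B3LYP-D3/TZVP in the gas phase and the energies are given in electronic energy, unless something else is named; a barrier is counted from the reactant as the data set optimised it on its own. The energies are the RGD1 data set's own, at B3LYP-D3/TZVP; the set assigned the saddle point to this reaction with a trained classifier and reports no path followed from it at a DFT level; bond orders and charges are ours, at B3LYP-D3(BJ)/def2-SVP on the data set's geometries.

Solution. Begin with what the drawn structures show. In the reactant `C[C:8]([CH3:6])=[C:3](N)[O:5]N`, C8 and C3 are joined by a double bond. C8 bears two methyl groups, one of which is C6. C3 bears an amino group and the oxygen O5, and O5 in turn bears a second amino group. On the product side stand two molecules, `C[C:8]#[C:3]N` and `[CH3:6][O:5]N`. Setting the two sides next to each other gives the list of changes. C6-C8 breaks, C3-O5 breaks, and C6-O5 forms as a new bond. The link between C3 and C8, drawn double in the reactant, is drawn triple in the product. The four reacting atoms C8, C3, O5 and C6 must therefore make up a ring of four at the saddle point, with a saturated methyl carbon handed from carbon to oxygen.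

What would one expect for such a ring from the structures alone? The forecaster reasoned that a methyl carbon in a four-membered arrangement could not keep good overlap with both of its partners at once. It reasoned that C6 has neither a lone pair nor an empty orbital to relay the electrons, so the barrier should be very high. The forecaster thought that the two amino groups could help only a little, because the difficulty was expected to be one of geometry and not of charge. The forecaster pictured a late saddle point, so C3-O5 should be stretched beyond a single bond and C6-O5 should still be long and only partly made.

Now the height. The calculation gives a barrier in electronic energy at B3LYP-D3/TZVP in the gas phase (above the reactant as the data set optimised it on its own) that comes to 112.7 kcal/mol. On the barrier: the blind forecast of 72.0 kcal/mol for the barrier in electronic energy at B3LYP-D3/TZVP in the gas phase (above the reactant as the data set optimised it on its own) was 40.7 kcal/mol too low.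

Next the geometry of the four-membered ring. The calculated saddle point has C6-O5 at 1.97 Å and C6-C8 at 2.35 Å and C3-O5 at 1.75 Å at the transition state. On the new bond to oxygen: the forecast of 2.05 Å for C6-O5 was 0.08 Å too long, which counts as a hit. On the breaking bond to oxygen: the forecast of 1.95 Å for C3-O5 was 0.20 Å too long.

How far has each bond changed at the saddle point? For this question, the bond orders are of Wiberg's kind, in the IAO basis and the charges are IAO charges, at B3LYP-D3(BJ)/def2-SVP on the data set's geometries. On the three bonds that form or break: C6-O5 has made 47% of its change in bond order at the transition state, C6-C8 has made 63% of its change in bond order, and C3-O5 has made 50% of its change in bond order. On the methyl carbon and its two partners: at the transition state, C6-C8 is further along than C6-O5. The bond between the two ring carbons shows a C3-C8 bond order of 2.18 at the transition state. Over the three bonds, the three forming and breaking bonds have made 53% of their change in bond order on average, and the saddle point is central. The calculation also gives a synchronicity of 0.91 at the transition state.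

Where does the charge sit in the ring? The calculation puts a charge of -0.28 e on C6 at the transition state and a charge of -0.30 e on O5. The two carbons of the multiple bond carry a charge of -0.18 e on C8 and a charge of 0.16 e on C3.

Last comes the balance between the two sides. The calculation gives a reaction energy of 45.2 kcal/mol in electronic energy at B3LYP-D3/TZVP in the gas phase (between the molecules of the two sides, each as the data set optimised it on its own). For the back reaction, in which the two products combine to the reactant, it gives a 67.4 kcal/mol reverse barrier in electronic energy at B3LYP-D3/TZVP in the gas phase (above the separate products, each as the data set optimised it on its own).

The answer: a barrier of 112.7 kcal/mol in electronic energy at B3LYP-D3/TZVP in the gas phase (above the reactant as the data set optimised it on its own); a reaction energy of 45.2 kcal/mol in electronic energy at B3LYP-D3/TZVP in the gas phase (between the molecules of the two sides, each as the data set optimised it on its own).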